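Student: How high is the barrier when the formyl group in `C=C=CC(N)(O)C=O` moves over to the central allene carbon, and what does the transition state look like?

Tutor: Let me start with what a forecaster thought on seeing only the two structures. The forecaster pictured a shift of the formyl group across a three-carbon unit. To see what that means, read the labelled reactant `N[C:2](O)([CH:7]=O)[CH:9]=[C:1]=[CH2:6]`. C7 is the formyl carbon. It sits on C2, and C2 also carries the amino group and the hydroxyl group. C2 is joined to C9, the near end of the allene, C1 is the central allene carbon, and C6 is the terminal methylene. In the product `N/[C:2](O)=[CH:9]\[C:1]([CH:7]=O)=[CH2:6]` the formyl carbon stands on C1. C1-C7 forms and C2-C7 breaks. C2-C9 rises to a double bond, and C1-C9 drops to a single bond. The reacting atoms C2, C9, C1 and C7 make a ring of four atoms at the transition state.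

Now the reasoning toward the barrier. The forecaster reasoned that the amino and hydroxyl groups would steady positive charge growing on C2 as the formyl group departs. It reasoned that the formyl group could take up negative charge through its oxygen, and that this polarization should make the shift cheaper than that of a plain alkyl group. The forecaster argued that a carbon shift through a four-membered cycle should still be intrinsically costly. Its number for the barrier was expected to balance these two thoughts.

On geometry, the forecaster pictured C7 bridging C2 and C1, partly bonded to both. It thought that the release of energy should keep the transition state from being late, and that the symmetry of a bridging group should keep the two partial bonds alike. The forecaster expected the forming distance to be somewhat longer than the breaking one. It judged that the transition state would be central.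

Then the calculation. At the saddle point it gives lengths of 1.86 Å for C1-C7 and 1.81 Å for C2-C7 at the transition state. For how far each bond has come, one convention is needed: by bond order is meant the Wiberg bond order in the IAO basis, by charge the IAO charge. On that scale, C1-C7 has made 45% of its change in bond order at the transition state, and C2-C7 has made 46% of its change in bond order. The calculation also gives a synchronicity of 0.99 at the transition state.

For the energies, energies are given in electronic energy at B3LYP-D3(BJ)/def2-SVP in the gas phase, unless something else is named, and a barrier is counted from the minimum at the reactant end of the path. The calculation gives a barrier of 53.2 kcal/mol in electronic energy above the minimum at the reactant end of the path at B3LYP-D3(BJ)/def2-SVP in the gas phase. Across the whole step it gives a reaction energy of -29.6 kcal/mol in electronic energy between the minima at the two ends of the path at B3LYP-D3(BJ)/def2-SVP in the gas phase.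

Now the verdicts, item by item. On the barrier: the blind forecast of 35.0 kcal/mol for the barrier in electronic energy above the minimum at the reactant end of the path at B3LYP-D3(BJ)/def2-SVP in the gas phase came out 18.2 kcal/mol too low. On the forming bond: the blind forecast of 2.15 Å for C1-C7 at the transition state came out 0.29 Å too long. On the breaking bond: the forecast of 2.05 Å for C2-C7 came out 0.24 Å too long. On the position of the saddle point: the blind forecast that the transition state would be central holds: the saddle point is central. B3LYP-D3(BJ)/def2-SVP puts this step's reaction energy too low: on the same geometries ωB97M-V/def2-TZVP gives -22.5 kcal/mol.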